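How high is the barrier of the step `C/[N:2]=[CH:5]/[N-:9][N+:4]#[C:7]c1ccc(C#N)cc1>>C[n:2]1[cH:5][n:9][n:4][c:7]1-c1ccc(C#N)cc1`, when one and the same saddle point can be quoted as several numbers?

One new bond has to be made: C7-N2 forms, joining the aryl-bearing carbon to the nitrogen that carries the methyl group. No bond breaks as drawn. The bonds around the new link are redrawn as well. C5-N2 drops to a single bond, and N9-C5 rises to a double bond. C7-N4 is drawn triple in the reactant and lies in the ring of the product. The product holds a five-membered ring with three nitrogen atoms, the methyl group on one nitrogen and the cyanophenyl group on a neighbouring carbon. The step drawn here, read from left to right, is a ring closure of an N-imidoyl nitrile imine to a 4H-1,2,4-triazole.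

Two questions stand open: how high does the saddle point lie over the reactant, and how does that number move with the kind of energy and with the starting point of the count?

Unless something else is named, barriers are counted from the reactant at its lowest located minimum and given in electronic energy, in the gas phase, at ωB97M-V/def2-TZVP//B3LYP-D3(BJ)/def2-SVP. The calculation finds a 4.7 kcal/mol barrier above the reactant at its lowest located minimum, in electronic energy at ωB97M-V/def2-TZVP//B3LYP-D3(BJ)/def2-SVP in the gas phase for the ring closure.

Bare electronic energy is the first kind on the ladder. Zero-point energy is the vibrational energy that a molecule keeps even in its lowest vibrational state. With this term included, the closure has a 4.2 kcal/mol barrier above the reactant at its lowest located minimum, in electronic energy with zero-point energy at ωB97M-V/def2-TZVP//B3LYP-D3(BJ)/def2-SVP in the gas phase. Enthalpy is the next kind, and here the step comes with a 3.7 kcal/mol barrier above the reactant at its lowest located minimum, in enthalpy at ωB97M-V/def2-TZVP//B3LYP-D3(BJ)/def2-SVP in the gas phase. Free energy is next on the ladder, and the harmonic treatment gives a 5.4 kcal/mol barrier above the reactant at its lowest located minimum, in free energy (harmonic, 1 atm) at ωB97M-V/def2-TZVP//B3LYP-D3(BJ)/def2-SVP in the gas phase. The treatment of the low modes is a further choice, and the scheme after Grimme yields a 5.0 kcal/mol barrier above the reactant at its lowest located minimum, in free energy (low modes after Grimme, 1 atm) at ωB97M-V/def2-TZVP//B3LYP-D3(BJ)/def2-SVP in the gas phase. The standard state is the final choice. For a molar standard state, the harmonic treatment gives a 5.4 kcal/mol barrier above the reactant at its lowest located minimum, in free energy (harmonic, 1 M) at ωB97M-V/def2-TZVP//B3LYP-D3(BJ)/def2-SVP in the gas phase. With the low modes after Grimme, that state gives a 5.0 kcal/mol barrier above the reactant at its lowest located minimum, in free energy (low modes after Grimme, 1 M) at ωB97M-V/def2-TZVP//B3LYP-D3(BJ)/def2-SVP in the gas phase.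

From where is the count taken? The left side holds one molecule, so there are no separated partners and no complex to choose between. The path itself ends in a minimum on the reactant side, and that minimum serves as a starting point of its own. From that minimum the step has a 4.7 kcal/mol barrier above the minimum at the reactant end of the path, in electronic energy at ωB97M-V/def2-TZVP//B3LYP-D3(BJ)/def2-SVP in the gas phase.

What remains is where the step leads. The closure has a reaction energy of -61.4 kcal/mol between the minima at the two ends of the path, in electronic energy at ωB97M-V/def2-TZVP//B3LYP-D3(BJ)/def2-SVP in the gas phase. The step shows a reaction energy of -52.4 kcal/mol between the minima at the two ends of the path, in electronic energy at B3LYP-D3(BJ)/def2-SVP in the gas phase.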